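What can be read off the structures is the substitution: a tert-butoxy group is attached through its oxygen to one carbon of a carbon-carbon double bond, and that double bond lies in a ring of four carbon atoms. The step as drawn is `CC(C)(C)O[C:2]1=[CH:1][CH2:4][CH2:5]1>>CC(C)(C)O[C:2]([CH:1]=[CH2:4])=[CH2:5]`. The step drawn here, read from left to right, is an electrocyclic ring opening of a cyclobutene. The ring of the reactant is made up of C1, C2, C4 and C5. C2 bears the oxygen of the tert-butoxy group and has no hydrogen. C1, the other carbon of the double bond, bears one hydrogen and is bonded to C4. C4 and C5 are both methylene carbons, each with two hydrogens; they are bonded to each other, and C5 is also bonded to C2. Of the four ring carbons, only C2 carries a group other than hydrogen. The tert-butyl part is separated from the ring by the oxygen, and neither it nor the oxygen takes part in any bond that changes. All four bonds of the ring change. C4-C5, the bond between the two methylene carbons, breaks. C1-C2 drops to a single bond. C4-C1 rises to a double bond, and C2-C5 rises to a double bond. The product has no ring: C4 and C5 are now terminal methylene ends, and C2, still bearing the oxygen, is an inner carbon of a diene. On geometries from B3LYP-D3(BJ)/def2-SVP throughout: electronic energies in the gas phase, with barriers from the reactant at its lowest located minimum. The barrier of this step: 39.8 kcal/mol at M06-2X/def2-TZVP; 39.3 kcal/mol at ωB97M-V/def2-TZVP; the move, -0.5 kcal/mol. For that change the class's median is +0.3 kcal/mol over 208 steps computed alike; eight of ten lie between 0.0 kcal/mol and +0.9 kcal/mol; this step lies under the lower end of that span. Between M06-2X/def2-TZVP and ωB97M-V/def2-TZVP the class's median move is small, +0.3 kcal/mol: on a next step of this class computed alike it is the allowance that counts: 0.6 kcal/mol around the barrier at M06-2X/def2-TZVP with the median added, as in eight of ten or more of these steps. Held against this step: the sum, 40.1 kcal/mol, lies 0.8 kcal/mol from the barrier at ωB97M-V/def2-TZVP, 39.3 kcal/mol: outside the allowance.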